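How far along its path does the saddle point of this step lie, and does the step go with its class?

Let us begin with the drawing, and with what sits on each labelled atom: `CO[C@H:7]1[CH:9]=[C:4](Br)[C:1]1=O>>CO/[CH:7]=[CH:9]/[C:4](Br)=[C:1]=O`. One molecule stands on the left and one on the right, and the two are isomers. The left-hand structure holds a four-membered ring of carbon atoms, running C1, C4, C9, C7 and back to C1. C1 is the carbonyl carbon: it carries a doubly bonded oxygen, and its two ring neighbours are C4 and C7. C4 carries a bromine atom and is joined to C9 by the double bond of the ring. C9 carries one hydrogen. C7 carries a methoxy group and one hydrogen, and the drawing marks it as a stereocentre. Read around the ring, the bromine atom sits on the alkene carbon next to the carbonyl carbon, and the methoxy group sits on the saturated carbon joined to the carbonyl carbon from the other direction. C9 lies between the two substituted carbons and bears its hydrogen alone.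

The step drawn here, read from left to right, is an electrocyclic ring opening of a cyclobutenone to a vinylketene.

Now follow the labels across the arrow, one bond at a time. C1-C7 breaks, and the ring is gone: the right-hand structure is an open chain with C7 and C1 at its two ends. C1-C4 rises to a double bond. C1 keeps its oxygen, so this carbon now has a double bond on each side, to C4 and to oxygen, and that is the ketene end of the chain. C4-C9 drops to a single bond. C9-C7 rises to a double bond, and the drawing gives it as trans, with the methoxy group and C4 on opposite sides. That makes one bond that breaks and three that change their order, and no new bond joins atoms that were apart. The substituents stay where they were: the bromine atom on C4, now a ketene carbon, and the methoxy group on C7, now an alkene carbon and a stereocentre no longer.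

The path was followed from the saddle point down to both ends, and the bond to watch along it is C1-C7.

Counted from the minimum at the reactant end of the path, the energies are electronic, at B3LYP-D3(BJ)/def2-SVP in the gas phase; how far a bond has come is measured by the share made of its change in Wiberg bond order from end to end of the path. The barrier comes to 20.7 kcal/mol, the reaction energy to -4.3 kcal/mol. At the saddle point C1-C7 measures 2.11 Å (bond order 0.39). There the breaking bond has come 57% of its way; in its class, 632 steps computed alike, the median is 59% and eight of ten lie between 56% and 63%: this step lies at the lower edge of that span, within a point of its end. These steps split at their median reaction energy, -1.5 kcal/mol: the half with the lower reaction energies has its saddle points at a median of 58%, the other half at 60%: in this class the bonds have come less far at the saddle points of the steps with the lower reaction energies; this step is of the half with the lower reaction energies. Three classes computed alike, in the order of their median reaction energies, each with that median and with the median of how far the bonds have come at its saddle points: a 1,3-dipolar cycloaddition of a sulfine (a thiocarbonyl oxide) to an alkyne, 405 steps: -57.5 kcal/mol, 30%; a [2+2] cycloaddition of two ketenes to a 4-alkylidene beta-lactone (the diketene type), 251 steps: -30.8 kcal/mol, 33%; this step's class, 632 steps: -1.5 kcal/mol, 59%. On a next step of this step's class allow for 4 points to either side of the class's median: eight of ten or more of its steps lie within that; less far the lower that next step's reaction energy. At the more reliable ωB97M-V/def2-TZVP the median reaction energy for the 1,3-dipolar cycloaddition of a sulfine to an alkyne would be about -50 kcal/mol in place of -57.5 kcal/mol.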